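`[H]/N=[CH:3]\[N:5]=[C:7]=[C:2](C)CO`

The forecaster thought at once of a migration: it pictured C3 bridging N5 and C2 at the saddle point, with C7 as the fourth corner of a small ring. Let us put the reaction on the board before we go through that reasoning: `[H]/N=[CH:3]\[N:5]=[C:7]=[C:2](C)CO>>[H]/N=[CH:3]\[C:2](C)(CO)[C:7]#[N:5]`.

What we can read off the drawing ourselves is plain enough. In the reactant C3 is bonded to N5, and C7 sits between N5 and C2 with a double bond drawn to each. In the product C3 is bonded to C2, which also carries the methyl group, the hydroxymethyl group and the cyano carbon C7. Between the two pictures C2-C3 forms and C3-N5 breaks. The four reacting atoms make a ring of four at the saddle point.

Now the forecaster's argument. The forecaster reasoned that the imine nitrogen on the migrating group could assist with its lone pair and its pi bond. It reasoned that some charge could be borne on N5 and on the migrating fragment, so that the shift would escape the demands of a strict four-centre geometry. The forecaster argued that the cumulated reactant should be reactive, and that the product should lie a long way beneath it. The forecaster judged that the saturated groups on C2 would neither help nor hurt. From these points it expected a moderate barrier. The forecaster inferred that so favourable a step should have an early transition state, in which the old bond would be only somewhat stretched and the new bond would still be long.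

We turn to the geometry. The calculation gives lengths of 2.35 Å for C2-C3 and 2.08 Å for C3-N5 at the transition state. A word on definitions before we ask how far the bonds have changed: bond orders are Wiberg bond orders in the IAO basis and charges are IAO charges, at B3LYP-D3(BJ)/def2-SVP on the data set's geometries. At the saddle point we find a C2-C3 bond order of 0.22 at the transition state and a C3-N5 bond order of 0.28. On each bond's share: C2-C3 has made 22% of its change in bond order, and C3-N5 has made 75% of its change in bond order. On the pair: the two forming and breaking bonds have made 48% of their change in bond order on average. The two flanking bonds of the ring show an N5-C7 bond order of 2.27 and a C2-C7 bond order of 1.28. The charges we write next to the atoms are 0.17 e on C3, -0.32 e on N5 and -0.16 e on C2.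

Next we need energies, and a convention for them: energies are given in electronic energy at B3LYP-D3/TZVP in the gas phase, unless something else is named, and a barrier is counted from the reactant as the data set optimised it on its own. The energies are the RGD1 data set's own, at B3LYP-D3/TZVP; the set assigned the saddle point to this reaction with a trained classifier and reports no path followed from it at a DFT level; bond orders and charges are ours, at B3LYP-D3(BJ)/def2-SVP on the data set's geometries. For the forward step the calculation gives a 53.4 kcal/mol barrier in electronic energy at B3LYP-D3/TZVP in the gas phase (above the reactant as the data set optimised it on its own). Between the two sides it gives a reaction energy of -25.8 kcal/mol in electronic energy at B3LYP-D3/TZVP in the gas phase (between the molecules of the two sides, each as the data set optimised it on its own). For the way back it gives a 79.2 kcal/mol reverse barrier in electronic energy at B3LYP-D3/TZVP in the gas phase (above the product as the data set optimised it on its own).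

We can now go down the board item by item. On the barrier: the blind forecast of 26.0 kcal/mol for the barrier in electronic energy at B3LYP-D3/TZVP in the gas phase (above the reactant as the data set optimised it on its own) was 27.4 kcal/mol too low. On the position of the saddle point: the blind forecast that the transition state would be early does not hold: the transition state is central. On the forming bond: the blind forecast of 2.15 Å for C2-C3 at the transition state was 0.20 Å too short. On the breaking bond: the forecast of 1.75 Å for C3-N5 was 0.33 Å too short.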